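On the reacting atoms of `C=[C:2](C)[C:1](=C)[NH:6]CN` the groups can be read directly: C1 carries a methylene end through a double bond, C2 carries a second methylene end and a methyl group, and N6 carries one hydrogen and an aminomethyl group. The step is drawn as `C=[C:1]([C:2](=C)C)[NH:6]CN>>C=[C-:1][N@@H+:6](CN)[C:2](=C)C`. In this step a carbon-nitrogen bond forms and a carbon-carbon bond breaks; the steps of its class, steps that start from one molecule, taken from two public data sets and computed anew, all share this pattern of bonds between the same elements. The class takes in which changing bonds share an atom and leaves out all else in a structure; in size the members go up to 10 non-hydrogen atoms. C1 and C2 are the two inner carbons of an uncharged, open-chain diene, and C1-C2 is the single bond between its two double bonds. N6 is a secondary amine nitrogen attached to C1, which places it two bonds away from C2. Reactant and product are isomers, with one molecule on each side of the arrow. In the step, C1-C2 breaks and N6-C2 forms, and C2, a doubly bonded carbon, is the atom that the two changing bonds share. What is new in `C=[C-:1][N@@H+:6](CN)[C:2](=C)C` is the N6-C2 bond and a pair of formal charges on neighbouring atoms. N6 now has four bonds to four different groups, is drawn as a stereocentre and bears a formal positive charge. C1 has lost its bond to C2 and bears a formal negative charge, and the molecule as a whole is neutral. Barriers from the minimum at the reactant end of the path, in electronic energy, in the gas phase, on geometries optimised at B3LYP-D3(BJ)/def2-SVP. The barrier of this step: 93.1 kcal/mol at M06-2X/def2-TZVP; 94.8 kcal/mol at ωB97M-V/def2-TZVP; the move, +1.7 kcal/mol. For that change the class's median is -0.6 kcal/mol over 297 steps computed alike; eight of ten lie between -1.4 kcal/mol and +2.3 kcal/mol; this step lies inside that span. A median move of -0.6 kcal/mol is less than the scatter around it: the allowance counts for more than the median; the barrier at ωB97M-V/def2-TZVP of a next step computed alike is estimated by its barrier at M06-2X/def2-TZVP with the class's median added, give or take 2.9 kcal/mol: it held in eight of ten or more of these steps. With nothing added this step's barrier at M06-2X/def2-TZVP lies 1.7 kcal/mol from the one at ωB97M-V/def2-TZVP; the class's median brings it to 92.5 kcal/mol, which is 2.3 kcal/mol off: within the allowance; on this step the median added makes the miss larger, not smaller. This step is one of the 297 steps counted.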